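Look at the step as drawn, `C/[CH:1]=[CH:2]/[CH2:5][O:8]/[CH:7]=[CH:6]/c1cccc(C(F)(F)F)c1>>C[C@H:1]([CH:2]=[CH2:5])[C@H:6](c1cccc(C(F)(F)F)c1)[CH:7]=[O:8]`: C6-C1 is the bond to make, and O8-C5 is the bond to break. Where do these atoms sit in the reactant? Start at C1, which bears the methyl group and is joined by a double bond to C2. C2 is joined to the methylene carbon C5, C5 to the ether oxygen O8, O8 to C7, and C7 by a second double bond to C6. C6 bears the aryl ring, and that ring carries the trifluoromethyl group meta to C6. So C1 and C6 are the two ends of one chain of six atoms, five bonds apart, and both double bonds of the chain are drawn trans.

What else must change between the two ends? Count the bonds at each atom. C1 takes C6 as a new partner, so C2-C1 drops to a single bond. C6 takes C1, so C6-C7 drops to a single bond. C5 parts from O8, so C5-C2 rises to a double bond. O8 is left with C7 alone, so C7-O8 rises to a double bond.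

What comes out? C7 is now an aldehyde carbon with O8 as its oxygen, and C2 and C5 make up a vinyl group on C1. C1 bears the methyl group, that vinyl group, a hydrogen and C6. C6 bears the aryl ring, the aldehyde carbon C7, a hydrogen and C1. Both are stereocentres, and the product is drawn with a defined configuration at each. Nothing enters and nothing leaves: reactant and product are isomers. The methyl group, the aryl ring and its trifluoromethyl group pass through with no bond of theirs changed.

At the saddle point the reacting atoms form a ring of six atoms, C1, C2, C5, O8, C7 and C6, in a chair. How high is the pass through that chair?

No structure was relaxed in a solvent: each number there rests on single points at the gas-phase geometries and is set against the gas phase; energies are electronic, at B3LYP-D3(BJ)/def2-SVP, the barrier counted from the minimum at the reactant end of the path; 0.5 kcal/mol or less counts as about the same. The calculation gives this step a barrier of 23.8 kcal/mol in the gas phase. The conductor-like model lowers the barrier by 1.0 kcal/mol in acetonitrile and lowers it by 0.5 kcal/mol in toluene: the second counts as about the same as in the gas phase. SMD leaves the barrier unchanged to the tenth of a kcal/mol in acetonitrile and raises it by 0.4 kcal/mol in toluene: both count as about the same as in the gas phase. For acetonitrile SMD leaves the barrier 1.0 kcal/mol above the conductor-like model's, the larger of the two gaps between the models. The charges are IAO charges. The labelled atoms are C1, C2, C5, O8, C7 and C6, the six atoms of the chain as drawn, and at them C6-C1 forms, O8-C5 breaks, C7-O8 and C5-C2 rise to double bonds, and C6-C7 and C2-C1 drop to single bonds. At the transition state the labelled atoms bear 0.19 e more charge, signs aside, than at the reactant end of the path. Take 100 steps computed alike whose labelled atoms bear over 0.10 e more charge, signs aside, at the transition state: acetonitrile in the conductor-like model lowers the barrier in 64 of them, leaves it about the same in 21 and raises it in 15; this step is among the 64 with the lower barrier; in SMD acetonitrile leaves this step's barrier about the same.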